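A: Take the reaction as drawn: `c1ccc(cc1)C(c1ccccc1)NCC(N1CCN(CC1)[C@H]([C:2]#[CH:1])c1cccnc1C)=O.[N-:3]=[N+:9]=[N:5]C1CCCCC1>>N(C(c1ccccc1)c1ccccc1)CC(N1CCN([C@H]([c:2]2[n:3][n:9][n:5]([cH:1]2)C2CCCCC2)c2c(C)nccc2)CC1)=O`. C1 is the terminal alkyne carbon with its hydrogen. C2 is the inner alkyne carbon, and it carries the stereocentre that bears the methylpyridine ring and a ring nitrogen of the amide-bearing piperazine. On the azide, N5 is the nitrogen bonded to the cyclohexyl ring, N9 the middle nitrogen and N3 the terminal one.

B: Which new bonds does the drawing demand?

A: C1-N5 forms and C2-N3 forms, and the product carries a triazole ring. This is a cycloaddition of an azide to a terminal alkyne that gives the 1,4-triazole.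

B: Suppose someone had only this drawing. What height would they name?

A: The forecaster saw the structures, the bonds that change, the method and what was asked, but no number. The forecaster reasoned that the alkyne was not strongly activated. It argued that the pyridine ring and the amine nitrogen should withdraw only slightly by induction. The forecaster judged that the cyclohexyl group would do little. It reasoned that bending both partners away from linearity was the main source of the barrier.

B: And the two forming bonds?

A: The forecaster reasoned that C1 was the open end of the alkyne. It thought that N5 carried the larger orbital coefficient. The forecaster expected C1-N5 to be the shorter of the two forming bonds. It expected the branched group on C2 to keep C2-N3 longer.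

B: Then the calculation. How high is the step?

A: Values are gas-phase electronic energy, measured from the partners' complex. Both energies and geometries were produced by a neural network potential, OrbMol v2. The potential was fitted to ωB97M-V with def2-TZVPD. A small network taught on like steps at the potential's target DFT level corrected both geometries and energies. The climb comes out as a 26.1 kcal/mol barrier. The blind guess of 23.0 kcal/mol for the barrier was 3.1 kcal/mol too low. The barrier is counted from one arrangement and conformer of the partners, and a lower one may exist.

B: And the energy of the whole step?

A: For that the calculation returns a reaction energy that comes to -74.0 kcal/mol, between the two end minima.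

B: How far have the bonds changed at the saddle point?

A: GFN2-xTB provided the Wiberg bond orders and the charges. The new bonds stand at a C1-N5 bond order of 0.25 at the saddle and a C2-N3 bond order of 0.29. Within the alkyne and azide units, the same structure has a C1-C2 bond order of 2.57, an N5-N9 bond order of 1.49 and an N9-N3 bond order of 2.04.

B: Now the lengths, with the finished ring as reference.

A: The triazole has C1-N5 measuring 1.35 Å at the product end and C2-N3 at 1.36 Å at the path's end.

B: And at the saddle point, one bond at a time?

A: The computed structure has C1-N5 of length 2.16 Å in the transition state. The guess of 2.10 Å for C1-N5 proved 0.06 Å too short. For the other bond it shows C2-N3 of length 2.09 Å in the transition state. The forecast of 2.27 Å for C2-N3 was 0.18 Å too long. The guess that C1-N5 would be the shorter of the two forming bonds did not hold.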